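The bonds to be made and broken lie among the labelled atoms of `C[C:6]#[N+:8][CH-:7]/[C:3](C)=[N:4]/c1cccnc1>>C[c:6]1[n:8][cH:7][c:3](C)[n:4]1-c1cccnc1`. As drawn, from left to right, this step is a ring closure of a C-imidoyl nitrile ylide to an imidazole. C6-N4 is the one new bond, and no bond breaks outright. The reactant is an open chain: C6, which bears a methyl group, is triple-bonded to N8, N8 is bonded to C7, C7 to C3, and C3 is double-bonded to N4. N8 carries a formal positive charge and C7, which bears one hydrogen, a formal negative charge; the product carries neither. C3 bears the second methyl group, and N4 bears a pyridine ring through a carbon meta to the ring nitrogen. The new bond closes a five-membered ring. In the Kekulé drawing of the product, C6-N8 drops from a triple to a double bond, C7-C3 rises to a double bond, and C3-N4 drops to a single bond. In that drawing N8 is bonded to C6 and C7 alone, while N4 has single bonds to C3, C6 and the pyridine ring. Each barrier stands above the reactant at its lowest located minimum; the geometries are those optimised in the gas phase, and a solvent model enters by single-point energies on them; the barriers told here are electronic energies, all at B3LYP-D3(BJ)/def2-SVP. For this step a barrier of 1.3 kcal/mol in the gas phase stands beside one of 1.9 kcal/mol in a conductor-like polarizable continuum model of toluene: the change of medium shifts the barrier by +0.6 kcal/mol. With 64 steps of this class counted, the median shift of the barrier is +0.5 kcal/mol; eight of ten lie between +0.2 kcal/mol and +0.8 kcal/mol; this step, itself counted, lies within that span. With a further step of the class in view, the barrier in the conductor-like model of toluene is estimated as the one in the gas phase plus 0.5 kcal/mol; that estimate has a margin of 0.3 kcal/mol, the span's greatest distance from the median; such a margin leaves the continuum model's own error aside; at 0.3 kcal/mol the margin is over half of the median's 0.5 kcal/mol: the rule says which way the barrier shifts rather than how far. Worked through for this step, 1.3 kcal/mol plus 0.5 kcal/mol equals 1.8 kcal/mol, and the calculation in the conductor-like model of toluene has 1.9 kcal/mol, so that 0.1 kcal/mol lies between the two, inside the margin; the barrier in the gas phase, left as it is, lies 0.6 kcal/mol from the value computed in the conductor-like model of toluene.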